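`CC[S:6]([CH2:4][CH3:7])=[N:3]S(=O)(=O)c1ccccc1Cl`

Sulfur S6 carries two ethyl groups and is drawn with a double bond to nitrogen N3, and N3 carries a sulfonyl group whose sulfur is joined to a benzene ring with a chlorine on the ring carbon next to the point of attachment. The reaction as drawn is `CC[S:6]([CH2:4][CH3:7])=[N:3]S(=O)(=O)c1ccccc1Cl>>[CH2:7]=[CH2:4].CC[S:6][NH:3]S(=O)(=O)c1ccccc1Cl`. The step drawn here, read from left to right, is a syn elimination of a sulfilimine over five centres, the nitrogen taking the beta hydrogen, giving an alkene and a sulfenamide. Only one of the two ethyl groups reacts. Its methylene carbon C4 is bonded to S6, and its methyl carbon C7 is bonded to C4 and carries three hydrogens, one of them H7. N3 bears no hydrogen on the left. The reacting atoms form a connected chain as drawn, running from H7 through C7, C4 and S6 to N3, and the two ends of that chain, H7 and N3, share no bond in the reactant. The bond H7-N3 forms, joining those ends. H7-C7 breaks, and C4-S6 breaks. C7-C4 rises to a double bond. The link between S6 and N3, drawn double on the left, is drawn single on the right. New on the right are ethene, built from C4 and C7 with two hydrogens on each carbon, and the sulfenamide, in which N3 now bears the former H7 beside S6 and the sulfonyl group, and S6 now has N3 and the remaining ethyl group as neighbours. In this class one molecule passes through the saddle point; level, geometries and harmonic frequencies: B3LYP-D3(BJ)/def2-SVP; an ideal gas, 298.15 K, 1 atm; barriers count from the reactant at its lowest located minimum. Zero-point energy, thermal enthalpy and entropy all change on the way up; the first two changes, and minus the temperature times the third, make the electronic barrier a free energy of activation. The electronic barrier of this step, 23.1 kcal/mol, becomes 20.0 kcal/mol in free energy: the correction amounts to -3.1 kcal/mol. The corrections of 95 counted steps of the class have a median of -3.6 kcal/mol; four fifths lie from -4.2 kcal/mol to -3.1 kcal/mol; the step told here lies at the upper end of that range. Expect a further step's barrier in free energy to be its electronic barrier less 3.6 kcal/mol, with a margin of 0.6 kcal/mol, as in at least four of five counted steps of the class. Here: 23.1 kcal/mol less 3.6 kcal/mol leaves 19.5 kcal/mol, against 20.0 kcal/mol computed: 0.5 kcal/mol apart, inside the margin. On the same geometries the more reliable ωB97M-V/def2-TZVP gives this step an electronic barrier of 34.6 kcal/mol.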